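`C[S@+:5]([CH2-:8])[C:2](C)(C)[CH3:9]`

H9-C8 has to be made, and H9-C9 and C2-S5 have to be broken, in this reaction: `C[S@+:5]([CH2-:8])[C:2](C)(C)[CH3:9]>>C[S:5][CH3:8].C[C:2](C)=[CH2:9]`.

As drawn, from left to right, this step is an alpha',beta elimination of a free sulfonium ylide over five centres, the ylide carbon taking the beta hydrogen, giving an alkene and a sulfide.

What is the starting molecule? It is one uncharged molecule with two formal charges. S5 bears the positive charge and three carbons: a methyl group, C8 and C2. C8 is a methylene carbon with the negative charge. C2 is the central carbon of a tert-butyl group and bears two methyl groups besides C9.

Where does the hydrogen start? H9 sits on C9, a methyl carbon, and the chain from there runs through C2 and S5 to C8.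

What is new in the products? In `C[S:5][CH3:8]`, C8 bears the former H9 as a methyl carbon, and S5 is an uncharged sulfur between two methyl groups. In `[CH2:9]=[C:2](C)C`, C9-C2 rises to a double bond, and C9 is a methylene end.

The class here is one where one molecule passes through the saddle point; the barriers stand above the reactant at its lowest located minimum, and B3LYP-D3(BJ)/def2-SVP, gas phase, supplied energies, geometries and harmonic frequencies. Vibrations keep half a quantum each even at absolute zero: the zero-point energy; its change on the way to the saddle point goes into the barrier. This step shows 10.5 kcal/mol as electronic barrier and 8.5 kcal/mol with zero-point energy, hence a correction of -2.0 kcal/mol. Four in five of 62 counted steps of the class show a correction from -2.4 kcal/mol to -1.9 kcal/mol, median -2.2 kcal/mol; this step's correction lies inside that range. Once 2.2 kcal/mol was taken off, the electronic barrier came within the margin, 0.3 kcal/mol, of the barrier with zero-point energy in at least four of five counted steps; estimate a further step likewise. Tried on this step: 10.5 kcal/mol with 2.2 kcal/mol taken off comes to 8.3 kcal/mol; the calculation gives 8.5 kcal/mol: 0.2 kcal/mol off, inside the margin. This step's electronic barrier is better taken from ωB97M-V/def2-TZVP, which on the same geometries gives 20.1 kcal/mol.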